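In `C[C:3](=[O:1])[O:8][CH2:9][CH2:5]CCl>>C[C:3]([OH:1])=[O:8].ClC[CH:5]=[CH2:9]`, the ester on the left carries an acetyl group on O8 and a chloromethyl group on C5. The step drawn here, read from left to right, is an ester pyrolysis (syn elimination of an acid from a carboxylic or carbonic ester). The chain of the ester runs from O8 through the methylene carbon C9 to C5, a second methylene carbon, and from there to the chloromethyl carbon, which bears the chlorine. C3 is the carbonyl carbon: it bears a methyl group, the double bond to O1 and the single bond to O8. O1 is the carbonyl oxygen, and O8 is the ester oxygen, bonded to both C3 and C9. C5 bears two hydrogens, and the one that moves is called H5. Along the bonds drawn, H5 and O1 are linked through C5, C9, O8 and C3. The chlorine stands on neither reacting carbon, and the carbon-chlorine bond lies outside the bonds that change, as does the methyl group on C3. Two bonds break: H5-C5 and C9-O8. One new bond forms, H5-O1. Three bonds change order as drawn: C5-C9 rises to a double bond, O8-C3 rises to a double bond and C3-O1 drops to a single bond. At the saddle point the reacting atoms form a ring of six atoms: H5, O1, C3, O8, C9 and C5. The two products are acetic acid, with a hydroxyl group at O1 and O8 as its carbonyl oxygen, and allyl chloride, with its new carbon-carbon double bond between C5 and C9 and the chloromethyl group on C5. B3LYP-D3(BJ)/def2-SVP, gas phase, for energies, geometries and harmonic frequencies alike; in this class one molecule passes through the saddle point, and both barriers count from the reactant at its lowest located minimum. The energy that vibrations keep at absolute zero, the zero-point energy, differs between starting point and saddle point: that difference is added. The barrier goes from 48.5 kcal/mol in electronic energy to 43.5 kcal/mol with zero-point energy: by -5.0 kcal/mol. In the 208 reactions counted for this class the median correction is -4.7 kcal/mol, four in five from -5.1 kcal/mol to -4.2 kcal/mol. For a further reaction of the class: its electronic barrier less 4.7 kcal/mol, margin 0.5 kcal/mol: enough in at least four of five counted reactions. Here: 43.8 kcal/mol with the median correction, 43.5 kcal/mol by the calculation: 0.3 kcal/mol apart, inside the margin.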